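`C=[C:1]1[O:9][C:7](=O)[C@@:5]1(C)C(=O)C(F)(F)F`

Two bonds have to break, C5-C1 and C7-O9, in the step `C=[C:1]1[O:9][C:7](=O)[C@@:5]1(C)C(=O)C(F)(F)F>>C=[C:1]=[O:9].C[C:5](C(=O)C(F)(F)F)=[C:7]=O`. The step drawn here, read from left to right, is a [2+2] cycloreversion of a 4-alkylidene beta-lactone to two ketenes.

The reactant `C=[C:1]1[O:9][C:7](=O)[C@@:5]1(C)C(=O)C(F)(F)F` holds a four-membered ring. Its atoms run C1, O9, C7, C5 and back to C1. C1 carries a methylene end outside the ring, and C7 carries the carbonyl oxygen of the lactone. Besides its two ring bonds, C5 bears a methyl group and a carbonyl group that carries a trifluoromethyl group.

Cutting the ring at C5-C1 and C7-O9 gives two fragments. C1 and O9 leave with the methylene end as `C=[C:1]=[O:9]`, and O9-C1 rises to a double bond. C5 and C7 stay joined in `C[C:5](=[C:7]=O)C(=O)C(F)(F)F`, and C5-C7 rises to a double bond. The methyl group and the carbonyl group with its trifluoromethyl group stay on C5.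

Reading the path calls for two conventions. In what follows, the level is B3LYP-D3(BJ)/def2-SVP in the gas phase and the energies are given in electronic energy, unless something else is named; a barrier is counted from the minimum at the reactant end of the path. As for the bonds, by bond order is meant the Wiberg bond order in the IAO basis, by charge the IAO charge. The path has a single stage. In the calculation, the ring bonds C5-C1 and C7-O9 are the two to look at: at 4% of the stretch of the path in which the bonds change the electronic energy at B3LYP-D3(BJ)/def2-SVP in the gas phase is 8.6 kcal/mol above the minimum at the reactant end of the path, with C5-C1 at 1.52 Å (bond order 0.93), C7-O9 at 1.43 Å (0.93).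

Where does the transition state lie? The transition state comes at 63% of the stretch of the path in which the bonds change. The two breaking bonds have made 65% of their change in bond order at the transition state, on average: by that measure (under 40% early, over 60% late) it is late; where it lies on the way, in per cent of the stretch, is another measure. The transition state has the s-trans shape: the oxygen of the carbonyl group on C5 stands on the side of its bond to C5 away from the forming double bond C5-C7. The climb to this saddle point comes out as a 46.1 kcal/mol barrier in electronic energy above the minimum at the reactant end of the path at B3LYP-D3(BJ)/def2-SVP in the gas phase, with a 49.0 kcal/mol barrier in electronic energy above the minimum at the reactant end of the path at ωB97M-V/def2-TZVP//B3LYP-D3(BJ)/def2-SVP in the gas phase right beside it.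

Do C5-C1 and C7-O9 change together or one after the other? Along the path C5-C1 lags behind C7-O9. C7-O9 reaches half of its change at 40% of the stretch of the path in which the bonds change, and C5-C1 reaches half of its change at 65% of that stretch.

Beyond the saddle point, C5-C1 and C7-O9 are the bonds to read again: at 74% of the stretch of the path in which the bonds change the electronic energy at B3LYP-D3(BJ)/def2-SVP in the gas phase is 43.0 kcal/mol above the minimum at the reactant end of the path, with C5-C1 at 1.97 Å (bond order 0.33), C7-O9 at 2.31 Å (0.07). The point at 74% of that stretch is not the path's end: its energy stands 32.0 kcal/mol above the minimum at the product end of the path. The calculation gives an 11.0 kcal/mol reaction energy in electronic energy between the minima at the two ends of the path at B3LYP-D3(BJ)/def2-SVP in the gas phase.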